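`C[C:9]#[N+:3][N-:8][C:7](c1ccccc1Cl)=[O:1]`

Notes from the drawing: C9 carries a methyl group, and the carbonyl carbon C7 carries a phenyl ring with a chlorine on the ortho carbon. The step as drawn: `C[C:9]#[N+:3][N-:8][C:7](c1ccccc1Cl)=[O:1]>>C[c:9]1[n:3][n:8][c:7](-c2ccccc2Cl)[o:1]1`. As drawn, from left to right, this step is a ring closure of an N-acyl nitrile imine to a 1,3,4-oxadiazole. In the reactant, C9 is triple-bonded to N3, which bears the formal plus charge. N3 is bonded to N8, which bears the formal minus charge, and N8 is bonded to C7, whose carbonyl oxygen is O1. The product is a neutral five-membered ring of O1, C9, N3, N8 and C7, with the two nitrogens side by side and O1 between the two ring carbons. C9-O1 forms, and this new bond closes the ring. C9-N3 drops to a double bond. N8-C7 rises to a double bond. C7-O1 drops to a single bond. The formal charges on N3 and N8 are gone in the product. The level is B3LYP-D3(BJ)/def2-SVP throughout, and the kind of energy is electronic; a solvent model enters by single points alone, on the geometries optimised in the gas phase; as its zero a barrier has the reactant at its lowest located minimum. This step's barrier is 6.3 kcal/mol in the gas phase and 7.2 kcal/mol in a conductor-like polarizable continuum model of toluene, a shift of +0.9 kcal/mol with the change of medium. Among the steps counted for the class, 134 in all, the same change of medium shifts the barrier by +0.8 kcal/mol in the median, and by +0.3 kcal/mol to +1.0 kcal/mol in eight of ten; this step, itself counted, lies within that span. As for a further step of this class, to get the barrier in the conductor-like model of toluene, add 0.8 kcal/mol to the one in the gas phase; the margin that goes with the estimate is 0.5 kcal/mol, the farthest that the span runs from its median; that margin is on the change of medium alone; with 0.5 kcal/mol of margin on 0.8 kcal/mol, eight cases of ten share the sign of the shift, while its size runs from +0.3 kcal/mol to +1.0 kcal/mol. Worked through for this step, 6.3 kcal/mol plus 0.8 kcal/mol equals 7.1 kcal/mol; the calculation in the conductor-like model of toluene gives 7.2 kcal/mol, a distance of 0.1 kcal/mol, inside the margin; the barrier in the gas phase, left as it is, lies 0.9 kcal/mol from the value computed in the conductor-like model of toluene.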